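Question: in which two ways can `C/[N:4]=[N+:1](\C)[N-:7]C(=O)C(F)(F)F` add to `[CH:8]#[C:5]COC`, and how do the two transition states compare?

The structures as drawn settle the groups on the reacting atoms. Three nitrogens stand in a chain. N4 at one end carries a methyl group and a double bond to N1. The central N1 carries a second methyl group and a formal positive charge. N7 at the other end carries the formal negative charge and a trifluoroacetyl group. In the alkyne, C5 carries the methoxymethyl group and C8 carries a hydrogen.

The two ends of the chain can bond to the two alkyne carbons in two pairings, and two bonds form on each path. Path 2, `C/[N:4]=[N+:1](\C)[N-:7]C(=O)C(F)(F)F.COC[C:5]#[CH:8]>>COC[C:5]1=[CH:8][N:7](C(=O)C(F)(F)F)[N:1](C)[N:4]1C`, forms N4-C5 and N7-C8 and gives `COCC1=CN(C(=O)C(F)(F)F)N(C)N1C`. The nitrogen with the trifluoroacetyl group bonds here to the carbon with the hydrogen. Path 1, `C/[N:4]=[N+:1](\C)[N-:7]C(=O)C(F)(F)F.COC[C:5]#[CH:8]>>COC[C:5]1=[CH:8][N:4](C)[N:1](C)[N:7]1C(=O)C(F)(F)F`, forms N4-C8 and N7-C5 and gives `COCC1=CN(C)N(C)N1C(=O)C(F)(F)F`, with the trifluoroacetyl group and the methoxymethyl group on neighbouring ring atoms. Each product has a five-membered ring of the three nitrogens and the two former alkyne carbons, joined by a double bond.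

From the structures alone, the forecaster reasoned that N7 would be the more encumbered end of the chain. The forecaster argued that path 1 would press the trifluoroacetyl group against the methoxymethyl group, and that path 2 would avoid this. It thought that the alignment of polarisation along the forming bonds in path 2 would be at least as good as in path 1. The forecaster expected that path 2 would have the lower barrier.

The level is ωB97M-V/def2-TZVP//B3LYP-D3(BJ)/def2-SVP in the gas phase and the energies are given in electronic energy, unless something else is named; a barrier is counted from the separated molecules. On the two barriers, the blind forecast that path 2 would have the lower barrier does not hold: the barrier in electronic energy above the separated molecules at ωB97M-V/def2-TZVP//B3LYP-D3(BJ)/def2-SVP in the gas phase on path 1, 10.1 kcal/mol, and that on path 2, 11.1 kcal/mol, are about the same. Set side by side, the barrier in electronic energy above the separated molecules at ωB97M-V/def2-TZVP//B3LYP-D3(BJ)/def2-SVP in the gas phase of path 2 and that of path 1 lie 0.9 kcal/mol apart, which counts as about the same. Path 1 and path 2 lie too close to name a winner.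

What sets the two transition states apart? In each, the reacting atoms form a ring of five atoms. The bond orders are of Wiberg's kind, in the IAO basis and the charges are IAO charges, at B3LYP-D3(BJ)/def2-SVP. The transition state is early in both paths. The two paths are about the same in the mean share of their change in bond order that the two forming bonds have made, the charge on N4 and the charge on N7, all at the transition state.

A difference appears in the balance of the two forming bonds: the synchronicity at the transition state of path 2, 0.98, is larger than that at the transition state of path 1, 0.88. N7-C8 and N4-C5 are about equally far along at the transition state of path 2.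

The alkyne carbons come next. Path 1 shows C8 with a charge of -0.22 e at the transition state of path 1 and C5 with a charge of -0.02 e. Path 2 shows C8 with a charge of -0.17 e at the transition state of path 2 and C5 with a charge of -0.06 e.

Now the two ring products: the reaction energy in electronic energy between the separate, relaxed molecules of the two sides at ωB97M-V/def2-TZVP//B3LYP-D3(BJ)/def2-SVP in the gas phase on path 1, -63.3 kcal/mol, and that on path 2, -64.2 kcal/mol, are about the same.

A second pair of barriers completes the comparison: the barrier in electronic energy above the separated molecules at B3LYP-D3(BJ)/def2-SVP in the gas phase on path 1, 3.5 kcal/mol, and that on path 2, 4.3 kcal/mol, are about the same.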